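Which bonds have to be made and broken, and between which labelled atoms, in `C[C:5](=[O:3])[CH:6]=[C:1]=[O:9].COC[C:4]#[CH:7]>>COC[c:4]1[c:1](=[O:9])[cH:6][c:5](C)[o:3][cH:7]1`?

The step drawn here, read from left to right, is a [4+2] cycloaddition of an alpha-oxoketene with an alkyne to a 4H-pyran-4-one.

Two bonds form, O3-C7 and C1-C4, and each of them joins one molecule to the other. No bond breaks outright. The other changes are changes of bond order inside the two molecules.

What does each molecule bring to those bonds? The oxoketene `C[C:5](=[O:3])[CH:6]=[C:1]=[O:9]` is an open chain. C5 carries a methyl group and a double bond to O3. C6 bears one hydrogen and links C5 to C1. C1 holds double bonds to C6 and to O9. The alkyne `[CH:7]#[C:4]COC` has its triple bond between C4 and C7. C7 bears one hydrogen, and C4 bears the methoxymethyl group, a methylene carbon joined to an ether oxygen with its methyl group.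

Which ends meet? The chain O3, C5, C6, C1 is four atoms long, and its two ends are O3 and C1. The alkyne offers its two carbons. O3 bonds to C7, the carbon with the hydrogen, and C1 bonds to C4, the carbon with the methoxymethyl group.

What happens to the bonds between those ends? O3-C5 drops to a single bond. C5-C6 rises to a double bond. C6-C1 drops to a single bond. C7-C4 drops from a triple to a double bond.

What is new in the product? `COC[c:4]1[cH:7][o:3][c:5](C)[cH:6][c:1]1=[O:9]` holds a six-membered ring of five carbons and one oxygen, and that oxygen is O3. C1 is now a ring carbon bearing O9 as its carbonyl oxygen, and C4 is a ring carbon bearing the methoxymethyl group.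

B3LYP-D3(BJ)/def2-SVP for energies, geometries and harmonic frequencies alike, ideal gases at 298.15 K and 1 atm each; in this class two molecules meet at the saddle point, and barriers count from the separated molecules. From electronic to Gibbs free energy a barrier adds three changes: zero-point energy, thermal enthalpy, and entropy times minus the temperature. A correction of +12.5 kcal/mol leads from 14.1 kcal/mol in electronic energy to 26.6 kcal/mol in free energy. The entropy term alone comes to +11.9 kcal/mol: at the saddle point two molecules move as one unit, and free motion has turned into vibration.

In the 239 reactions counted for this class the median correction is +12.7 kcal/mol, four in five from +11.4 kcal/mol to +13.9 kcal/mol; here it lies inside that range. Adding 12.7 kcal/mol to the electronic barrier of each of these reactions gave the one in free energy to within 1.3 kcal/mol in at least four cases in five: the margin to keep. 14.1 kcal/mol plus 12.7 kcal/mol makes 26.8 kcal/mol; computed: 26.6 kcal/mol; the gap, 0.2 kcal/mol, lies inside the margin. On the same geometries the more reliable ωB97M-V/def2-TZVP gives this step an electronic barrier of 22.8 kcal/mol.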